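Trust the drawing, and nothing else yet. The step as drawn is `COC[CH2:5][C:6][O:7]C>>COC/[CH:5]=[CH:6]/[O:7]C`. On the left, C6 has two neighbours only: O7 of a methoxy group, and C5. C6 carries no hydrogen. C5 carries H5, a second hydrogen and a methoxymethyl chain, so the hydrogen that travels sits on the atom next to the oxygen-bearing carbon. On the right, the former H5 stands on C6, the second hydrogen and the methoxymethyl chain stay on C5, and O7 is still bonded to C6. Count neighbours: C5 has four on the left and three on the right, C6 two on the left and three on the right. The step drawn here, read from left to right, is a 1,2-shift of hydrogen in a singlet carbene. Read off the two drawings, H5-C6 forms and H5-C5 breaks in the same step, and C5-C6 rises to a double bond. That much is bookkeeping. A drawing of two ends says nothing about the way between them, so every claim from here on has to come from the calculation. Its terms need stating at the outset. Unless something else is named, an energy here is an electronic energy at B3LYP-D3(BJ)/def2-SVP in the gas phase, and a barrier is counted from the minimum at the reactant end of the path. Bond orders are Wiberg bond orders in the IAO basis.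

Where does H5 stand at a point on the climb, measured against C5 and C6? At 22% of the stretch of the path in which the bonds change the electronic energy at B3LYP-D3(BJ)/def2-SVP in the gas phase is 10.6 kcal/mol above the minimum at the reactant end of the path, with H5-C6 at 1.60 Å (bond order 0.15), H5-C5 at 1.15 Å (0.76). How high is the barrier for moving H5 from C5 to C6? The calculation gives a barrier in electronic energy above the minimum at the reactant end of the path at B3LYP-D3(BJ)/def2-SVP in the gas phase that comes to 20.8 kcal/mol. Beside it stands a barrier in electronic energy above the minimum at the reactant end of the path at ωB97M-V/def2-TZVP//B3LYP-D3(BJ)/def2-SVP in the gas phase that comes to 21.3 kcal/mol.

Where does the transition state lie along the transfer of H5? The transition state comes at 54% of the stretch of the path in which the bonds change. And what is its position by bond order, counted over H5-C6 and H5-C5? The two forming and breaking bonds have made 50% of their change in bond order at the transition state, on average: by that measure (under 40% early, over 60% late) it is central; where it lies on the way, in per cent of the stretch, is another measure. The path runs in one stage. What do H5-C6 and H5-C5 look like at the top of the barrier? At 54% of the stretch of the path in which the bonds change the electronic energy at B3LYP-D3(BJ)/def2-SVP in the gas phase is 20.8 kcal/mol above the minimum at the reactant end of the path, with H5-C6 at 1.31 Å (bond order 0.47), H5-C5 at 1.34 Å (0.44). At 54% of that stretch the path is not yet at its end: the energy there lies 71.9 kcal/mol above the minimum at the product end of the path. Next comes a reaction energy of -51.1 kcal/mol in electronic energy between the minima at the two ends of the path at B3LYP-D3(BJ)/def2-SVP in the gas phase.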